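What is the barrier, how long are the forming bonds at the transition state, and where on the path does that transition state lie in the step `COC(=O)[CH:9]=[N+:6]=[N-:1].CC(C)OC[C:2]#[CH:4]>>COC(=O)[C@H:9]1[N:6]=[N:1][CH:4]=[C:2]1COC(C)C`? The forecaster saw the structures, the bonds that change, the level and the medium, and it saw none of the calculation's numbers.

The structures can be read directly. C9 carries the ester group and one hydrogen, and it is double-bonded to N6, which in turn is bonded to the terminal N1. N6 bears the formal positive charge and N1 the formal negative one. C2 is the internal alkyne carbon and carries the ether side chain, and C4 is the terminal alkyne carbon with its hydrogen. Two bonds form, C9-C2 and N1-C4, so the product holds a five-membered ring of C9, N6, N1, C4 and C2. In the drawing, C9-N6 drops to a single bond and C2-C4 drops to a double bond.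

The step drawn here, read from left to right, is a 1,3-dipolar cycloaddition of a diazo compound to an alkyne.

Partner A is `COC(=O)[CH:9]=[N+:6]=[N-:1]`, which bears N1, N6 and C9, and partner B is `[CH:4]#[C:2]COC(C)C`, which bears C2 and C4.

The forecaster reasoned that an alkyne was a poorer dipolarophile than an alkene and that the diazo ester was a stabilised dipole. The forecaster expected a moderate electronic barrier and an added free-energy penalty for the lost freedom of two separate molecules. The forecaster reasoned that the carbon end of the dipole would dominate the orbital interaction with the alkyne. C9-C2 should then be the more advanced bond, and N1-C4 should be clearly longer. The forecaster reasoned that both distances would still differ from their final values and that the alkyne would have begun to bend. It concluded that the transition state would be central between reactants and product.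

Now the calculation. Along the path the bonds change in one stage. The saddle point on this path has a single imaginary frequency of 474i cm-1. It is s-trans, with the oxygen of the carbonyl group on C9 on the side of its bond to C9 away from the double bond C9-N6. C9-C2 makes up 56% of the stretching of the two forming bonds in the imaginary mode, and N1-C4 makes up 44% of the stretching of the two forming bonds in the imaginary mode.

Next come the lengths of the new bonds. The ring of the product ends with C9-C2 measuring 1.50 Å at the product end of the path, and the optimised saddle point has C9-C2 measuring 2.28 Å at the transition state. The forecast of 2.20 Å for C9-C2 came out 0.08 Å too short, which counts as a hit. The bond from the nitrogen end closes in the product with N1-C4 measuring 1.42 Å at the product end of the path, while the saddle point has N1-C4 measuring 2.18 Å at the transition state. The forecast of 2.48 Å for N1-C4 came out 0.30 Å too long.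

Where on the path does this structure lie? Charges are IAO charges and bond orders are Wiberg bond orders in the IAO basis, at B3LYP-D3(BJ)/def2-SVP. The new bonds appear as C9-C2 with a bond order of 0.29 at the transition state and N1-C4 with a bond order of 0.32. The bonds of the dipole and the alkyne appear as C9-N6 with a bond order of 1.25, C2-C4 with a bond order of 2.51 and N6-N1 with a bond order of 2.29. The two forming bonds have made 29% of their change in bond order on average, and the step has a synchronicity of 0.99 at the transition state. At the transition state, C9-C2 and N1-C4 are about equally far along. The blind forecast that the transition state would be central does not hold: the saddle point is early.

How much charge passes between the two molecules at this point? Partner A has given up 0.05 e of charge at the transition state, and partner B has taken up 0.05 e of charge at the transition state. At the carbon of the dipole there is a charge of -0.28 e on C9 at the reactant end of the path, and the saddle point has a charge of -0.18 e on C9 at the transition state. The terminal nitrogen shows a charge of -0.08 e on N1 at the reactant end of the path, and then a charge of -0.04 e on N1 at the transition state. As for the frontier orbitals of the separated partners, the gap from the HOMO of partner B to the LUMO of partner A at B3LYP-D3(BJ)/def2-SVP, 5.2 eV, is smaller than the gap from the HOMO of partner A to the LUMO of partner B at B3LYP-D3(BJ)/def2-SVP, 7.4 eV.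

Now the energies. Unless something else is named, barriers are counted from the separated molecules and given in free energy (low modes after Grimme, 1 atm), in the gas phase, at ωB97M-V/def2-TZVP//B3LYP-D3(BJ)/def2-SVP. What does it cost the two partners to take on their shapes at the saddle point? Here the electronic distortion energy of partner B at B3LYP-D3(BJ)/def2-SVP in the gas phase, 10.8 kcal/mol, is smaller than that of partner A, 21.6 kcal/mol. Against that cost stands an electronic interaction energy of -19.2 kcal/mol between the two distorted partners at the transition state at B3LYP-D3(BJ)/def2-SVP in the gas phase. The step as a whole has a -30.6 kcal/mol reaction energy at ωB97M-V/def2-TZVP//B3LYP-D3(BJ)/def2-SVP in the gas phase, in free energy (low modes after Grimme, 1 atm), between the separate, relaxed molecules of the two sides.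

How high is the climb? The geometry level alone gives a 13.1 kcal/mol barrier at B3LYP-D3(BJ)/def2-SVP in the gas phase, in electronic energy, above the separated molecules. The figure that answers the question is a 33.5 kcal/mol barrier at ωB97M-V/def2-TZVP//B3LYP-D3(BJ)/def2-SVP in the gas phase, in free energy (low modes after Grimme, 1 atm), above the separated molecules. The blind forecast of 27.0 kcal/mol for the barrier in free energy (low modes after Grimme, 1 atm) above the separated molecules at ωB97M-V/def2-TZVP//B3LYP-D3(BJ)/def2-SVP in the gas phase came out 6.5 kcal/mol too low.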